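`C[C:1](=[O:6])[C@H:8](c1cccnc1)[SiH:3](C)C>>C/[C:1]([O:6][SiH:3](C)C)=[CH:8]\c1cccnc1`

`C[C:1](=[O:6])[C@H:8](c1ccccn1)[SiH:3](C)C>>C/[C:1]([O:6][SiH:3](C)C)=[CH:8]\c1ccccn1`

Each of the two reactions drawn here, read from left to right, is a 1,3-shift of a silyl group from carbon to oxygen.

Both reactions start from a ketone with the same core. C1 is the carbonyl carbon: it carries a methyl group, a double bond to O6 and a single bond to C8. C8, drawn with a defined configuration, carries one hydrogen, a pyridyl ring and the silicon atom Si3, which in turn bears two methyl groups and one hydrogen. In the 3-pyridyl member and the 2-pyridyl member alike, the Si3-O6 bond forms and the Si3-C8 bond breaks. In the same step, C1-O6 drops to a single bond and C8-C1 rises to a double bond. The one change between the members lies in the pyridyl ring. A ring carbon bonds this group directly to C8, an atom of the breaking bond. In the 2-pyridyl member, the ring nitrogen is the direct neighbour of that ring carbon; in the 3-pyridyl member, another ring carbon stands between them. Each product is a silyl enol ether. There, C1 carries the methyl group and O6, O6 is bonded to the dimethylsilyl group, and C8 carries its hydrogen and the pyridyl ring.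

A barrier means, for both members, the height above the reactant at its lowest located minimum; the barriers are given at B3LYP-D3(BJ)/def2-SVP, in the gas phase, all of them; no structure is optimised anew for the other kind of energy: geometries and harmonic frequencies are those of B3LYP-D3(BJ)/def2-SVP; no lower barrier is named where the two lie within 1.0 kcal/mol; for the free energies every molecule counts as an ideal gas at 1 atm and 298.15 K.

For the 3-pyridyl member the barrier in electronic energy is 29.7 kcal/mol, for the 2-pyridyl member it is 27.0 kcal/mol; between the two lies a gap of 2.7 kcal/mol, the 2-pyridyl member being the lower.

The 3-pyridyl member's barrier stands at 29.2 kcal/mol and the 2-pyridyl member's at 26.3 kcal/mol in free energy; the gap is 2.9 kcal/mol, and the lower barrier is the 2-pyridyl member's.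

The 3-pyridyl member's barrier moves by -0.5 kcal/mol from electronic energy to free energy, the 2-pyridyl member's by -0.7 kcal/mol; the gap between the two, counted as the 2-pyridyl member's barrier less the 3-pyridyl member's, changes from -2.7 kcal/mol to -2.9 kcal/mol, by 0.2 kcal/mol.

Across 196 counted pairs of 185 reactions in this class, barriers move by 0.4 kcal/mol in the median, gaps by 0.5 kcal/mol, each taken without its sign; in eight of ten pairs the gap moves by 0.9 kcal/mol at most; of the 127 pairs whose gap is called in electronic energy, the order in free energy is the same in 105, the reverse in none and too close to call in 22; this pair is among those counted.

Turning to a further pair of the class, the gap in free energy is estimated as the gap in electronic energy, plus or minus 0.9 kcal/mol in eight cases of ten; the barriers themselves move no further in this class: 0.4 kcal/mol in the median against 0.5 kcal/mol; these numbers are on the change of the kind of energy alone, not on how true the harmonic treatment is.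

Worked on this pair: a move of 0.2 kcal/mol, within the allowance of 0.9 kcal/mol; the pair's order holds: the 2-pyridyl member has the lower barrier in electronic energy and in free energy.

How often such an estimate holds was counted on some computed cases of the class; for further cases it may hold less often.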